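`F[C:9]([CH:7]=[CH2:6])=[CH2:1].c1ccc([C:4](c2ccccc2)=[S:2])cc1`

Two phenyl rings sit on C4 of the thiocarbonyl compound `c1ccc([C:4](c2ccccc2)=[S:2])cc1`, and S2, at the other end of its carbon-sulfur double bond, carries nothing else. In the diene `F[C:9]([CH:7]=[CH2:6])=[CH2:1]` a fluorine sits on C9, an inner carbon of the chain, right next to the methylene end C1. The other inner carbon, C7, bears one hydrogen and is joined to the second methylene end, C6. The whole step as drawn is `F[C:9]([CH:7]=[CH2:6])=[CH2:1].c1ccc([C:4](c2ccccc2)=[S:2])cc1>>F[C:9]1=[CH:7][CH2:6][C:4](c2ccccc2)(c2ccccc2)[S:2][CH2:1]1`.

The step drawn here, read from left to right, is a hetero-Diels-Alder reaction of a diene with a thiocarbonyl compound.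

The diene enters with its double bonds at C9-C1 and C6-C7, joined through the single bond C7-C9. Two bonds form. C6-C4 joins the methylene end on the hydrogen-bearing side of the diene to the carbon that holds the phenyl rings. C1-S2 joins the methylene end beside the fluorine-bearing carbon to sulfur. C9-C1 and C6-C7 each drop to a single bond, C7-C9 rises to a double bond, and C4-S2 drops to a single bond. What is new in the product is a six-membered ring of five carbons and one sulfur. C4 now bears S2, C6 and its two phenyl rings, sulfur is bonded to two ring carbons, and the fluorine stands on a carbon of the ring's one double bond.

B3LYP-D3(BJ)/def2-SVP, gas phase, for energies, geometries and harmonic frequencies alike; in this class two molecules meet at the saddle point, and both barriers count from the separated molecules. At absolute zero the vibrations still hold energy, the zero-point energy; its change up to the saddle point corrects the electronic barrier. This step's barrier is 11.1 kcal/mol in electronic energy and 12.0 kcal/mol with zero-point energy: a correction of +0.9 kcal/mol. The median of the corrections over 148 counted steps of this class is +1.4 kcal/mol; between +0.9 kcal/mol and +1.8 kcal/mol lie four of five; the step told here lies at the lower end of that range. With only the electronic barrier of a further step in hand: add 1.4 kcal/mol, keep 0.5 kcal/mol as margin; at least four of five counted steps lay inside. Here: 12.5 kcal/mol by the sum, 12.0 kcal/mol by the calculation: 0.5 kcal/mol apart, inside the margin.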